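`C[C@@H:8]1[S:5][CH:7]=[C:4]1c1ccccc1`

A methyl group sits on C8 and a phenyl group on C4 in the reaction `C[C@@H:8]1[S:5][CH:7]=[C:4]1c1ccccc1>>C/[CH:8]=[C:4](\c1ccccc1)[CH:7]=[S:5]`. C8 also carries one hydrogen, as does C7, while S5 carries no substituent and links C7 to C8. The reactant is a ring of four atoms, one sulfur and three carbon. Within this ring, C7 and C4 share the double bond, so the phenyl group stands on an alkene carbon, whereas the methyl group stands on the saturated carbon bonded to S5 and C4.

As drawn, from left to right, this step is a four-electron ring opening of a 2H-thiete.

As drawn, S5-C8 breaks, S5-C7 rises to a double bond, C4-C8 rises to a double bond, and C7-C4 drops to a single bond. Of these four bonds, one vanishes from the drawing and none is new: the ring opens at S5-C8. The product `C/[CH:8]=[C:4](/[CH:7]=[S:5])c1ccccc1` is an open chain in which the methyl group stays on C8 and the phenyl group stays on C4. Its two double bonds, C4-C8 and S5-C7, are joined through C7-C4. C8 is drawn as a stereocentre in the reactant and as a doubly bonded carbon in the product. No atom leaves and none arrives, so reactant and product are isomers.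

What the drawings leave open is the course of the step. Where along the path does the transition state lie? How long is S5-C8 there? How high is the barrier, and how do the two ends of the path compare in energy?

For the energies that answer these questions, the level is B3LYP-D3(BJ)/def2-SVP in the gas phase and the energies are given in electronic energy, unless something else is named; a barrier is counted from the minimum at the reactant end of the path. Further, bond orders are Wiberg bond orders in the IAO basis and charges are IAO charges.

Following the reaction from the reactant end, the path runs in one stage. The transition state lies at 54% of the stretch of the path in which the bonds change. Judged by how far the bond changes have come, the transition state is central. S5-C8 is the bond to inspect at the saddle point. 54% into the stretch of the path in which the bonds change, the electronic energy at B3LYP-D3(BJ)/def2-SVP in the gas phase stands at 22.4 kcal/mol above the minimum at the reactant end of the path; S5-C8 is 2.48 Å long (bond order 0.56). S5-C8 is half changed at 54% of the stretch of the path in which the bonds change. The step carries a 22.4 kcal/mol barrier in electronic energy above the minimum at the reactant end of the path at B3LYP-D3(BJ)/def2-SVP in the gas phase. Beside it stands a 27.9 kcal/mol barrier in electronic energy above the minimum at the reactant end of the path at ωB97M-V/def2-TZVP//B3LYP-D3(BJ)/def2-SVP in the gas phase.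

The sulfur atom and C8 remain the pair to watch at the close of the stretch. 99% into the stretch of the path in which the bonds change, the electronic energy at B3LYP-D3(BJ)/def2-SVP in the gas phase stands at 13.4 kcal/mol above the minimum at the reactant end of the path; S5-C8 is 2.80 Å long (bond order 0.18). At 99% of that stretch the path is not yet at its end: the energy there lies 16.0 kcal/mol above the minimum at the product end of the path. The calculation gives a -2.6 kcal/mol reaction energy in electronic energy between the minima at the two ends of the path at B3LYP-D3(BJ)/def2-SVP in the gas phase.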